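`C[C:2](=[O:5])/[N:3]=[N:8]\[C:10](=O)[OH:7]`

What has to happen to the bonds? O5-H7 forms, while C10-N8 breaks and O7-H7 breaks. That is all the making and breaking there is in `C[C:2](=[O:5])/[N:3]=[N:8]\[C:10](=O)[OH:7]>>C[C:2]([OH:5])=[N+:3]=[N-:8].O=[C:10]=[O:7]`.

Read the starting molecule, `C[C:2](=[O:5])/[N:3]=[N:8]\[C:10](=O)[OH:7]`. The acetyl carbon C2 carries the carbonyl oxygen O5 and is bonded to N3. N3 is doubly bonded to N8, and N8 holds the carboxyl carbon C10, whose hydroxyl oxygen O7 bears H7. The hydrogen leaves O7 and ends on O5. Once C10 is cut from N8, it departs with its two oxygens as `O=[C:10]=[O:7]`. What remains is `C[C:2]([OH:5])=[N+:3]=[N-:8]`, drawn with a hydroxyl group on C2 and a formal positive charge on N3 beside a formal negative charge on N8. In the drawings C2-O5 drops to a single bond, and C2-N3 and C10-O7 each rise to a double bond.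

How are these changes arranged in space? At the saddle point the reacting atoms form a ring of seven atoms.

A sceptic now asks what a barrier for this step means at all. A barrier is a number at some level of theory, and a convention has to be fixed at the outset. Here it is: what follows is electronic energy at B3LYP-D3(BJ)/def2-SVP in the gas phase wherever nothing else is named, with each barrier counted from the minimum at the reactant end of the path. The saddle point and the minima on both sides were optimised at B3LYP-D3(BJ)/def2-SVP; every other level is a single point on those structures.

How firmly does the barrier stand when the level is changed? What does leaving out the dispersion term do? Computed on the same structures, going from B3LYP-D3(BJ)/def2-SVP to B3LYP/def2-SVP//B3LYP-D3(BJ)/def2-SVP, in electronic energy in the gas phase, moves the barrier, counted from the minimum at the reactant end of the path, by 0.1 kcal/mol, which counts as about the same.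

What does the next level do? Here going from B3LYP-D3(BJ)/def2-SVP to M06-2X/def2-TZVP//B3LYP-D3(BJ)/def2-SVP, in electronic energy in the gas phase, raises the barrier, counted from the minimum at the reactant end of the path, by 4.7 kcal/mol.

And the remaining one? In the calculation, going from B3LYP-D3(BJ)/def2-SVP to ωB97M-V/def2-TZVP//B3LYP-D3(BJ)/def2-SVP, in electronic energy in the gas phase, raises the barrier, counted from the minimum at the reactant end of the path, by 5.5 kcal/mol.

With the shifts known, how high is the barrier itself at each level? The optimisation's own level yields a 14.0 kcal/mol barrier in electronic energy above the minimum at the reactant end of the path at B3LYP-D3(BJ)/def2-SVP in the gas phase. Next comes a 13.9 kcal/mol barrier in electronic energy above the minimum at the reactant end of the path at B3LYP/def2-SVP//B3LYP-D3(BJ)/def2-SVP in the gas phase. The third entry is an 18.7 kcal/mol barrier in electronic energy above the minimum at the reactant end of the path at M06-2X/def2-TZVP//B3LYP-D3(BJ)/def2-SVP in the gas phase. The fourth is a 19.5 kcal/mol barrier in electronic energy above the minimum at the reactant end of the path at ωB97M-V/def2-TZVP//B3LYP-D3(BJ)/def2-SVP in the gas phase.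

What of the energy between the two ends of the path? The geometry's own level has a -6.5 kcal/mol reaction energy in electronic energy between the minima at the two ends of the path at B3LYP-D3(BJ)/def2-SVP in the gas phase. Beside it stands a -7.9 kcal/mol reaction energy in electronic energy between the minima at the two ends of the path at B3LYP/def2-SVP//B3LYP-D3(BJ)/def2-SVP in the gas phase. Then comes a -6.4 kcal/mol reaction energy in electronic energy between the minima at the two ends of the path at M06-2X/def2-TZVP//B3LYP-D3(BJ)/def2-SVP in the gas phase. The series closes with a -3.1 kcal/mol reaction energy in electronic energy between the minima at the two ends of the path at ωB97M-V/def2-TZVP//B3LYP-D3(BJ)/def2-SVP in the gas phase.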